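How close can a forecast made from the bare structures come to the calculation for this step?

Let us begin with what the forecaster had on its desk. It could see the two structures, the bonds that change, the level, the medium and what was asked; it could see no number of the calculation. Here is the step as it was drawn: `C[Si](C)(C)c1cc[n:6]cc1.[CH3:3][Br:2]>>C[Si](C)(C)c1cc[n+:6]([CH3:3])cc1.[Br-:2]`. As drawn, from left to right, this step is a Menshutkin-type alkylation of an azine at nitrogen by an alkyl halide. Partner A is `C[Si](C)(C)c1cc[n:6]cc1`, which bears N6, and partner B is `[CH3:3][Br:2]`, which bears Br2 and C3.

Read the drawing with me before anything else. Partner A is a six-membered ring with one nitrogen, N6, and a trimethylsilyl group on the ring carbon straight across from it. Partner B is a single carbon, C3, with three hydrogens and Br2. On the right of the arrow N6 carries that methyl group and a formal positive charge, and Br2 stands alone as bromide with a formal negative charge. So N6-C3 forms and C3-Br2 breaks, and these two bonds are all that change.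

Now follow the forecaster from there. The forecaster pictured N6 attacking C3 from the back and pushing bromide out. It reasoned that the surrounding medium would ease the way to the ion pair. The forecaster thought that the trimethylsilyl group would be a weak donor into the ring. It assumed that the group would have a small influence on the lone pair at N6 from that remote position. It concluded that N6 should be about as nucleophilic as the nitrogen of the unsubstituted ring. It argued that the barrier should resemble that of the unsubstituted ring with the same bromide. The forecaster pictured a fairly symmetric arrangement at C3. It expected C3-Br2 to be stretched well beyond its normal length and N6-C3 to be still long. It concluded that the transition state would be central, with bond making and bond breaking balanced.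

Now we turn to the calculation, and we take the geometry first, then the charges, then the energies. The search ends at a saddle point with a single imaginary frequency of 461i cm-1. Along the path the bonds change in one stage.

Take the bond that forms. The product end of the path has N6-C3 at 1.48 Å at the product end of the path, and the saddle point has N6-C3 at 2.17 Å at the transition state. The forecast of 2.10 Å for N6-C3 was 0.07 Å too short, which counts as a hit.

Now the bond that breaks. The path opens with C3-Br2 at 1.97 Å at the reactant end of the path, and the optimised structure at the saddle point has C3-Br2 at 2.37 Å at the transition state. The forecast of 2.45 Å for C3-Br2 was 0.08 Å too long, which counts as a hit.

A second measure comes in here: the bond orders are of Wiberg's kind, in the IAO basis and the charges are IAO charges, at B3LYP-D3(BJ)/ma-def2-SVP (with p functions on hydrogen). The saddle point carries an N6-C3 bond order of 0.31 at the transition state and a C3-Br2 bond order of 0.57. N6-C3 has made 32% of its change in bond order, and C3-Br2 has made 43% of its change in bond order. The two forming and breaking bonds have made 37% of their change in bond order on average, and the calculation assigns the structure a synchronicity of 0.87 at the transition state. The blind forecast that the transition state would be central does not hold: the transition state is early.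

Where does the charge stand at this point? Take the atoms one by one. The path opens with Br2 with a charge of -0.12 e at the reactant end of the path, and the saddle point has Br2 with a charge of -0.56 e at the transition state. For the nitrogen, the reactant end has N6 with a charge of -0.33 e at the reactant end of the path, and the saddle point has N6 with a charge of -0.19 e at the transition state. The carbon between them starts with C3 with a charge of -0.41 e at the reactant end of the path and reaches C3 with a charge of -0.27 e at the transition state. Counted by partner, partner A has given up 0.25 e of charge at the transition state, and partner B has taken up 0.25 e of charge at the transition state. A word on the frontier orbitals of the separate partners: the gap from the HOMO of partner A to the LUMO of partner B at B3LYP-D3(BJ)/ma-def2-SVP (with p functions on hydrogen), 6.6 eV, and the gap from the HOMO of partner B to the LUMO of partner A at B3LYP-D3(BJ)/ma-def2-SVP (with p functions on hydrogen), 6.6 eV, are about the same.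

That leaves the energies. Barriers are counted from the separated molecules; unless something else is named they are given in electronic energy, in a conductor-like polarizable continuum model of acetonitrile, at ωB97M-V/def2-TZVP//B3LYP-D3(BJ)/ma-def2-SVP (with p functions on hydrogen); the geometries were optimised in that medium too. The first cost to ask about is the shaping of each partner for the saddle point. Partner A needs 0.2 kcal/mol of electronic energy to distort partner A into its transition-state shape at B3LYP-D3(BJ)/ma-def2-SVP (with p functions on hydrogen) in a conductor-like polarizable continuum model of acetonitrile. Partner B needs 16.5 kcal/mol of electronic energy to distort partner B into its transition-state shape at B3LYP-D3(BJ)/ma-def2-SVP (with p functions on hydrogen) in a conductor-like polarizable continuum model of acetonitrile. The two shaped partners then meet with an electronic interaction energy of -7.4 kcal/mol between the two distorted partners at the transition state at B3LYP-D3(BJ)/ma-def2-SVP (with p functions on hydrogen) in a conductor-like polarizable continuum model of acetonitrile. The 0.2 kcal/mol of electronic energy to distort partner A, the 16.5 kcal/mol of electronic energy to distort partner B and the electronic interaction energy of -7.4 kcal/mol between them add up to the barrier of 9.3 kcal/mol in electronic energy above the separated molecules at B3LYP-D3(BJ)/ma-def2-SVP (with p functions on hydrogen) in a conductor-like polarizable continuum model of acetonitrile. Across the whole step the calculation has a reaction energy of -18.9 kcal/mol in electronic energy between the separate, relaxed molecules of the two sides at ωB97M-V/def2-TZVP//B3LYP-D3(BJ)/ma-def2-SVP (with p functions on hydrogen) in a conductor-like polarizable continuum model of acetonitrile. Now the barrier itself: the calculation arrives at a 14.7 kcal/mol barrier in electronic energy above the separated molecules at ωB97M-V/def2-TZVP//B3LYP-D3(BJ)/ma-def2-SVP (with p functions on hydrogen) in a conductor-like polarizable continuum model of acetonitrile. The blind forecast of 23.0 kcal/mol for the barrier in electronic energy above the separated molecules at ωB97M-V/def2-TZVP//B3LYP-D3(BJ)/ma-def2-SVP (with p functions on hydrogen) in a conductor-like polarizable continuum model of acetonitrile was 8.3 kcal/mol too high.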